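`COC(=O)[N-:3]/[N+:2](C)=[N:4]/C.[CH:8]#[CH:9]`

Five reacting atoms make up the ring at the saddle point of this step, N2, N3, N4, C8 and C9, and the reaction as drawn is `COC(=O)[N-:3]/[N+:2](C)=[N:4]/C.[CH:8]#[CH:9]>>COC(=O)[N:3]1[N:2](C)[N:4](C)[CH:8]=[CH:9]1`. As drawn, from left to right, this step is a 1,3-dipolar cycloaddition of an azimine to an alkyne.

What does the azimine bring to the step? `C/[N:4]=[N+:2](\C)[N-:3]C(=O)OC` is an open chain of three nitrogens with N2 at its centre. N2 bears a methyl group and a formal positive charge. N3, at one end of the chain, bears a formal negative charge and a methoxycarbonyl group, whose carbonyl carbon is bonded directly to it, and a single bond joins it to N2. N4, at the other end, bears a methyl group, and a double bond joins it to N2.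

What does the alkyne bring? In `[CH:8]#[CH:9]`, a triple bond joins C8 and C9, and each of these carbons bears one hydrogen and no other group. As drawn the two carbons are alike, and the labels alone tell them apart.

Which bonds are new? There are two. N4-C8 forms between the methyl-bearing end of the chain and one alkyne carbon. N3-C9 forms between the end that bears the methoxycarbonyl group and the other alkyne carbon.

Which drawn bonds change their order? N4-N2 drops to a single bond. C8-C9 drops from a triple bond to a double bond.

What is new in the product? `COC(=O)N1C=CN(C)N1C` holds a five-membered ring of three nitrogens and two carbons. The formal charges are gone, and each of the three ring nitrogens now has three single bonds.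

Both barriers count from the separated molecules, at B3LYP-D3(BJ)/def2-SVP, with geometries and harmonic frequencies of that level, as ideal gases at 298.15 K and 1 atm each; in this class two molecules meet at the saddle point.

Added here are the changes in zero-point energy and thermal enthalpy and the entropy term, which is minus the temperature times the change in entropy.

A correction of +12.1 kcal/mol leads from 6.7 kcal/mol in electronic energy to 18.8 kcal/mol in free energy.

By itself the entropy term is +11.8 kcal/mol: two molecules that moved freely are one unit at the saddle point, and that motion is now vibration.

338 reactions of the class are counted: their median correction is +13.7 kcal/mol, and four of five run from +12.1 kcal/mol to +14.7 kcal/mol; here it lies at the lower end of that range.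

A margin of 1.6 kcal/mol around the electronic barrier plus 13.7 kcal/mol took in at least four in five of these reactions: keep it for a further reaction.

For this reaction the sum is 20.4 kcal/mol, the computed barrier 18.8 kcal/mol: a gap of 1.6 kcal/mol, inside the margin.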